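`CC(=O)[N-:8][N+:5](C)=[CH2:4].C[C:7]#[C:3]C=O`

An acetyl group sits on N8 and a methyl group on N5, while a formyl group sits on C3 and a methyl group on C7, in the reaction `CC(=O)[N-:8][N+:5](C)=[CH2:4].C[C:7]#[C:3]C=O>>CC(=O)[N:8]1[N:5](C)[CH2:4][C:3](C=O)=[C:7]1C`. As drawn, from left to right, this step is a 1,3-dipolar cycloaddition of an azomethine imine to an alkyne. The azomethine imine `[CH2:4]=[N+:5](C)[N-:8]C(C)=O` is an open chain of three reacting atoms: C4, N5 and N8. Its end C4 is a methylene carbon, carrying two hydrogens and doubly bonded to N5. The middle atom N5 bears the methyl group and a formal positive charge. The other end, N8, bears a formal negative charge and is attached to the carbonyl carbon of the acetyl group. The molecule as a whole is neutral. The alkyne `C[C:7]#[C:3]C=O` holds the triple bond C3-C7, with one substituent at each end. The carbonyl carbon of the formyl group is attached directly to C3, and the methyl group is attached to C7. Neither alkyne carbon carries a hydrogen. Between these partners two bonds form: C4-C3 joins the methylene end to the formyl-bearing carbon, and N8-C7 joins the acetylated nitrogen to the methyl-bearing carbon. C4-N5 drops to a single bond, and C3-C7 drops from a triple to a double bond. The product `CC(=O)[N:8]1[C:7](C)=[C:3](C=O)[CH2:4][N:5]1C` carries no formal charge and holds a new five-membered ring of N8, N5, C4, C3 and C7. In this ring, N8 keeps its acetyl group, N5 its methyl group and C4 its two hydrogens, while C3, with its formyl group, and C7, with its methyl group, are the two ends of the ring double bond. The geometries come from B3LYP-D3(BJ)/def2-SVP; the barriers, electronic energies in the gas phase, count from the separated molecules. 4.0 kcal/mol at B3LYP-D3(BJ)/def2-SVP, 10.0 kcal/mol at ωB97M-V/def2-TZVP: this step's barrier moves by +6.0 kcal/mol between the two. The class's own record, 53 steps computed alike: a median move of +4.9 kcal/mol, eight of ten from +4.2 kcal/mol to +6.0 kcal/mol: this step lies at the upper edge of that span. What to allow for on a next step of this class computed alike: 1.1 kcal/mol around the barrier at B3LYP-D3(BJ)/def2-SVP with the class's median added, as in eight of ten or more of these steps. Held against this step: the sum, 8.9 kcal/mol, lies 1.1 kcal/mol from the barrier at ωB97M-V/def2-TZVP, 10.0 kcal/mol: inside the allowance; taken as it is, the barrier at B3LYP-D3(BJ)/def2-SVP misses that at ωB97M-V/def2-TZVP by 6.0 kcal/mol; this step is not among the 53 steps counted.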